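Look at what sits on the reacting atoms in `C=C[C:7]#[N+:9][O-:8].C[C@H](Br)[CH:2]=[O:5]>>C=C[C:7]1=[N:9][O:8][C@H:2]([C@H](C)Br)[O:5]1`. As drawn, from left to right, this step is a 1,3-dipolar cycloaddition of a nitrile oxide to a carbonyl group. What do you see on the left? In the nitrile oxide, a vinyl group stands on C7. That carbon is triple-bonded to N9, which bears the positive formal charge, and N9 carries O8, which bears the negative one. The partner is an aldehyde: C2 bears one hydrogen and is double-bonded to O5. Right beside C2 you find a stereogenic carbon with a methyl group, a bromine and a hydrogen. Which bonds change? C7-O5 forms and O8-C2 forms, while C7-N9 drops to a double bond and O5-C2 drops to a single bond. What is new on the right? You now have a five-membered ring of C7, N9, O8, C2 and O5, with no formal charges left. C7 bears the vinyl group, O5 and the doubly bonded N9, and C2 is a new stereocentre bearing O5, O8, its hydrogen and the bromine-bearing carbon. Both barriers are electronic energies in the gas phase, counted from the separated molecules, on geometries from B3LYP-D3(BJ)/def2-SVP. The barrier of this step: 6.3 kcal/mol at B3LYP-D3(BJ)/def2-SVP; 8.8 kcal/mol at B3LYP-D3(BJ)/def2-TZVP; the move, +2.5 kcal/mol. Its class, 69 steps computed alike, has a median of +2.7 kcal/mol for that change, with eight of ten from +1.6 kcal/mol to +3.6 kcal/mol: this step lies inside that span. For a next step of this class computed alike, add the class's median to its barrier at B3LYP-D3(BJ)/def2-SVP and allow 1.1 kcal/mol either way for the barrier at B3LYP-D3(BJ)/def2-TZVP: in the class itself that held for eight of ten or more of the steps. On this step itself the barrier at B3LYP-D3(BJ)/def2-SVP lies 2.5 kcal/mol from the one at B3LYP-D3(BJ)/def2-TZVP; the median added brings it to 9.0 kcal/mol, 0.2 kcal/mol away: within the allowance. This step is one of the 69 steps counted.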